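`C1COC(C[C:3]#[CH:6])O1.C[S:2][OH:8]`

The alkyne here is terminal: C6 carries one hydrogen, and C3 carries a methylene group whose other end sits on the ring carbon between the two oxygens of a dioxolane. That ring has five atoms, two oxygens and three carbons. In the other molecule, a sulfenic acid, S2 bears a methyl group and O8, and O8 bears H8. Drawn out, the reaction is `C1COC(C[C:3]#[CH:6])O1.C[S:2][OH:8]>>C[S@@:2](/[CH:6]=[CH:3]/CC1OCCO1)=[O:8]`. The step drawn here, read from left to right, is a syn addition of a sulfenic acid to an alkyne over five centres, giving the vinyl sulfoxide.

The two molecules on the left give one on the right. H8 passes from O8 to C3: O8-H8 is gone and C3-H8 is new. C6-S2 is new as well, and it joins the sulfur to the former terminal carbon. The C3-C6 triple bond of the alkyne stands as a double bond in the product, with S2 and the methylene carbon drawn trans across it. The sulfur-oxygen bond, single in the acid, is drawn double in the sulfoxide. S2, now bonded to three atoms, is drawn as a stereocentre.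

The energies are electronic, in the gas phase; one set of geometries, optimised at B3LYP-D3(BJ)/def2-SVP, serves both levels; reaction energies are differences between the separate, relaxed molecules of the two sides. The reaction energy of this step is -20.4 kcal/mol at B3LYP/def2-SVP, -27.4 kcal/mol at B3LYP-D3(BJ)/def2-SVP: a shift of -7.0 kcal/mol. Over 289 counted steps of this class, the same change of level shifts the reaction energy by -7.2 kcal/mol in the median, by -9.7 kcal/mol to -5.6 kcal/mol in eight of ten; this step, one of those counted, lies inside that span. On a further step of the class, the class's rule gives its reaction energy at B3LYP-D3(BJ)/def2-SVP as the one at B3LYP/def2-SVP less 7.2 kcal/mol, give or take 2.5 kcal/mol, as far as that span reaches from the median; it is the shift's spread that the margin measures: how near either level comes to the true value is another matter. This step by the rule: -20.4 kcal/mol less 7.2 kcal/mol comes to -27.6 kcal/mol; the calculation at B3LYP-D3(BJ)/def2-SVP has -27.4 kcal/mol, a gap of 0.2 kcal/mol, inside the margin.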